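The 2-furyl member, `C[C:7]#[N+:4][C-:10]([CH:5]=[C:1](C)[CH3:2])c1ccco1`, and the 1,3-dioxolan-2-yl member, `C[C:7]#[N+:4][C-:10]([CH:5]=[C:1](C)[CH3:2])C1OCCO1`, differ in one group only: the one on C10. In the first, C10 bears a five-membered ring with one oxygen atom. In the second, C10 bears a five-membered ring with two oxygen atoms, attached through the ring carbon that stands between them. The rest of the two molecules is identical. C7 is triply bonded to N4, N4 carries a formal positive charge, C10 a formal negative charge, and C5 links C10 to C1, which bears the methyl carbon C2.

The step as drawn for the 2-furyl member is `C[C:7]#[N+:4][C-:10](c1ccco1)[CH:5]=[C:1](C)[CH3:2]>>C/[CH:7]=[N:4]/[C:10](c1ccco1)=[CH:5]\[C:1](C)=[CH2:2]`, and the 1,3-dioxolan-2-yl member undergoes the corresponding shift. H2 leaves C2 and ends on C7. In the drawing, C2-C1 rises to a double bond, C1-C5 drops to a single bond, C5-C10 rises to a double bond and C7-N4 drops to a double bond, and the formal charges disappear.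

Where, then, does the varied group sit? It stands on neither atom that exchanges H2. Two bonds separate C10 from C7 through N4, and three separate C10 from C2 through C5 and C1. C10 itself keeps its three neighbours. What does a change at this remove do to the barrier of the shift, and does it reach the two bonds to H2 at the transition state?

Unless something else is named, barriers are counted from the reactant at its lowest located minimum and given in electronic energy, in the gas phase, at ωB97M-V/def2-TZVP//B3LYP-D3(BJ)/def2-SVP. For this shift, from the 2-furyl member to the 1,3-dioxolan-2-yl member the barrier in electronic energy above the reactant at its lowest located minimum at ωB97M-V/def2-TZVP//B3LYP-D3(BJ)/def2-SVP in the gas phase goes up by 1.9 kcal/mol, from 14.2 kcal/mol to 16.1 kcal/mol.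

The saddle points come next, and the bond to ask about on the side of N4 is H2-C7, then H2-C2 on the side of C1. How far has each come in the two members? Bond orders are Wiberg bond orders in the IAO basis and charges are IAO charges, at B3LYP-D3(BJ)/def2-SVP. Within each member the comparison is direct: H2-C2 and H2-C7 are about equally far along at the transition state of the 2-furyl member, and H2-C2 and H2-C7 are about equally far along at the transition state of the 1,3-dioxolan-2-yl member. Along the path, the transition state is central in both members. Set beside each other, the two members are about the same in the share of its change in bond order that H2-C7 has made, the share of its change in bond order that H2-C2 has made, the charge on H2, the charge on C2 and the charge on C7, all at the transition state.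

Where does the step end for each group? Both products keep the group on C10, now on a carbon doubly bonded to C5, and both have the former H2 on C7. For these end points, the reaction energy in electronic energy between the reactant and the product, each at its lowest located minimum at ωB97M-V/def2-TZVP//B3LYP-D3(BJ)/def2-SVP in the gas phase for the 2-furyl member, -25.2 kcal/mol, and that for the 1,3-dioxolan-2-yl member, -25.1 kcal/mol, are about the same.

For the method behind the geometries, the barrier in electronic energy above the reactant at its lowest located minimum at B3LYP-D3(BJ)/def2-SVP in the gas phase for the 1,3-dioxolan-2-yl member, 13.6 kcal/mol, is higher than that for the 2-furyl member, 11.2 kcal/mol.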